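How high is the barrier for the step `Cc1nn(C[N@H+:11](Cc2ccco2)[C@@:3](Oc2ccccc2)(OC(C)(C)C)[O-:1])c(=O)n1CCCn1ccnc1.[nH:7]1[c:2](cccc1)=[O:9]>>C([N:11](Cn1nc(C)n(c1=O)CCCn1ccnc1)[C@:3](Oc1ccccc1)([OH:1])OC(C)(C)C)c1occc1.[n:7]1cccc[c:2]1[OH:9]`, and what do the bonds to H11 and H7 look like at the transition state?

Let us begin with the first thing the forecaster thought on seeing these structures: a charge-separated reactant should be poorly stabilised in the gas phase.

The drawing shows a proton relay via 2-pyridone which converts a zwitterionic tetrahedral adduct into the neutral one.

Before we go on, read the drawing slowly. In the substrate, C3 carries O1 with the negative charge, and it is also bonded to N11, which carries H11 and the positive charge. In the pyridone, H7 is bonded to N7, and O9 is double-bonded to C2. Two bonds form, O1-H7 and H11-O9, and two break, N11-H11 and N7-H7. O9-C2 turns into a single bond. In the products N11 is neutral, and O9 bears the former H11 on the hydroxypyridine ring.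

Now back to the reasoning. The forecaster reasoned that O1 would be very basic and that H11 would be quite acidic. It argued that removing the charge separation should release a great deal of energy. That release was expected to exceed the small cost of reaching the hydroxypyridine tautomer. The forecaster concluded that a strongly exothermic transfer between heavy atoms held close together should need very little reorganisation. The barrier should then be mostly the cost of tightening the ring and stretching the bonds to the two protons. The saddle point should be early because the step should release energy. H7 should lie near the middle of the gap between N7 and O1, and it should stay slightly closer to N7.

Now to the calculation.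

Behind structures and energies stands a neural network potential named OrbMol v2.

Numbers mean gas-phase electronic energy, measured from the minimum on the reactant side; at the start of the path the molecules form one complex.

First, the height of the climb. The computation shows a 5.4 kcal/mol barrier. The start is one located arrangement of the partners, in one conformer, which need not be the lowest.

The blind guess of 2.5 kcal/mol for the barrier turned out 2.9 kcal/mol too low.

For the step as a whole, the energy comes out as a -3.7 kcal/mol reaction energy between the two end minima, with the products together as one complex.

With the energies in hand, we can look at the bonds, one proton at a time. Take H11 to begin with. The reactants have N11-H11 at 1.05 Å at the start of the path. The saddle point has N11-H11 of length 1.34 Å in the transition structure and H11-O9 measuring 1.17 Å in the transition structure. On the other side of the step, the product has an H11-O9 distance of 0.99 Å at the product end of the path.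

Lengths can be paired with bond orders. Bond orders are Wiberg values, taken from GFN2-xTB. For H11, the saddle point has an N11-H11 bond order of 0.37 at the saddle point and an H11-O9 bond order of 0.49. Two carbon-oxygen bonds belong in this picture as well, and there we find a C3-O1 bond order of 1.20 and an O9-C2 bond order of 1.32.

Now turn to H7 and its bond to the ring nitrogen. The reactants have N7-H7 of length 1.04 Å at the reactant end, and the saddle point has N7-H7 of length 1.13 Å at the saddle.

The guess of 1.22 Å for N7-H7 turned out 0.09 Å too long.

Set beside the nitrogen bond to H11, N7-H7 in the transition state, 1.13 Å, is shorter than N11-H11, 1.34 Å. The bond order of this ring bond gives an N7-H7 bond order of 0.64 at the saddle.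

That leaves O1-H7, where the saddle point shows an O1-H7 bond order of 0.25. In the product we read O1-H7 measuring 1.00 Å at the product end, and the saddle point has an O1-H7 distance of 1.40 Å at the saddle point.

The forecast of 1.29 Å for O1-H7 lay 0.11 Å too short. The potential imitates ωB97M-V/def2-TZVPD. The energy of the saddle point was lowered by three tenths of a kcal/mol, to agree with DFT on steps of this kind. The electronic energies contain no zero-point energy, while a hydrogen moves in this step.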